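`C[N:3]([OH:6])[CH:1](C)[N:8](C)O`

The bonds that change lie in a ring of four atoms: C1, N3, O6 and N8. In the reactant `C[N:3]([OH:6])[CH:1](C)[N:8](C)O`, C1 is a carbon bearing one hydrogen and one methyl group, and it is bonded to two nitrogen atoms, N3 and N8. Each of these nitrogen atoms carries a methyl group and a hydroxyl group; O6 is the hydroxyl oxygen on N3. In the product `C[N:3]([N:8](C)O)[CH:1](C)[OH:6]`, O6 sits on C1 with its hydrogen, and N8 sits on N3 with its methyl and hydroxyl groups. Two groups have exchanged their places across the bond between C1 and N3, which is drawn single on both sides. Four bonds account for the exchange. N3-N8 forms and C1-O6 forms, while C1-N8 breaks and N3-O6 breaks. The drawn structures leave several things open. How close do the four atoms stand at the saddle point? Which of the four bonds has changed by the greatest share there? Does the hydroxyl group hold on to either of its partners?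

For the geometry, the calculation gives lengths of 1.72 Å for N3-N8 and 2.17 Å for C1-O6 and 1.64 Å for C1-N8 and 2.23 Å for N3-O6 at the transition state. Distances alone do not say how much bonding is present, and a second measure is needed: the charges are IAO charges and the bond orders are of Wiberg's kind, in the IAO basis, at B3LYP-D3(BJ)/def2-SVP on the data set's geometries. The two bonds to O6 come next. The calculation gives N3-O6 with a bond order of 0.22 at the transition state and C1-O6 with a bond order of 0.19. On the shares of change for this pair: N3-O6 has made 82% of its change in bond order, and C1-O6 has made 19% of its change in bond order. What charge does the oxygen carry between its two partners? The calculation assigns O6 with a charge of -0.86 e, beside C1 with a charge of 0.18 e and N3 with a charge of -0.10 e. The two bonds to N8 are the other pair. Here N3-N8 has made 57% of its change in bond order, and C1-N8 has made 34% of its change in bond order. Set against the breaking bond of the hydroxyl group, at the transition state, N3-N8 is less advanced than N3-O6, and at the transition state, C1-N8 is less advanced than N3-O6. How evenly do the four changes run, and where does the saddle point stand between the two sides? The calculation gives a synchronicity of 0.70 at the transition state; on average the four forming and breaking bonds stand at 48% of their change in bond order at the transition state, and the transition state is central.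

The remaining questions concern energy. As a convention, energies are given in electronic energy at B3LYP-D3/TZVP in the gas phase, unless something else is named, and a barrier is counted from the reactant as the data set optimised it on its own. The saddle point and the energies, at B3LYP-D3/TZVP, come from the RGD1 data set, which assigned the saddle point to this reaction with a trained classifier and reports no path followed from it at a DFT level; ours, on the data set's geometries, are the bond orders and charges, at B3LYP-D3(BJ)/def2-SVP. How high is the climb to a four-membered ring of this kind? The calculation gives a barrier of 75.5 kcal/mol in electronic energy at B3LYP-D3/TZVP in the gas phase (above the reactant as the data set optimised it on its own). How do the two sides compare? The calculation gives a -19.2 kcal/mol reaction energy in electronic energy at B3LYP-D3/TZVP in the gas phase (between the molecules of the two sides, each as the data set optimised it on its own). For the way back, the calculation gives a reverse barrier of 94.6 kcal/mol in electronic energy at B3LYP-D3/TZVP in the gas phase (above the product as the data set optimised it on its own).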